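What happens when methyl azide meets this aldehyde with a carbon-carbon double bond, and how high is the barrier of the step?

Take the drawing and read the groups off it: `C[N:9]=[N+:3]=[N-:4].C/[CH:1]=[CH:7]/C=O>>C[N:9]1[N:3]=[N:4][C@H:1](C)[C@H:7]1C=O`. As drawn, from left to right, this step is a 1,3-dipolar cycloaddition of an azide to an alkene.

In the azide, three nitrogens stand in a chain: N9, N3 and N4. N9 is the end that carries the methyl group. N3, the middle atom, bears the formal positive charge. N4, the other end, bears the formal negative charge and has no substituent. N9-N3 and N3-N4 are both drawn as double bonds.

The other molecule is a four-carbon aldehyde. Its carbon-carbon double bond joins C1 and C7, and each of these two atoms holds one hydrogen. C1 carries a methyl group and C7 carries the aldehyde group, and these two groups are drawn trans across C7-C1. The carbon-oxygen double bond of the aldehyde group stands one single bond away from C7.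

Now pair up the atoms. The labels tell which end of the azide goes to which alkene carbon: N9, with its methyl group, meets C7, the carbon with the aldehyde group, and the bare end N4 meets C1, the carbon with the methyl group. Two bonds form, N9-C7 and N4-C1. C7-C1 drops to a single bond, and N9-N3 drops to a single bond.

New in the product is a five-membered ring of N9, N3, N4, C1 and C7, with a double bond between N3 and N4 and no formal charges. C1 and C7 are now stereocentres.

Counted from the separated molecules: electronic energies, gas phase, geometries from B3LYP-D3(BJ)/def2-SVP throughout. This step's barrier is 13.3 kcal/mol at B3LYP-D3(BJ)/def2-SVP and 19.4 kcal/mol at ωB97M-V/def2-TZVP: it moves by +6.1 kcal/mol. That move has a median of +6.3 kcal/mol in its class (443 steps computed alike) and runs from +5.4 kcal/mol to +7.2 kcal/mol in eight of ten: this step lies inside that span. A next step of this class computed alike: its barrier at B3LYP-D3(BJ)/def2-SVP plus the class's median, give or take 0.9 kcal/mol, is what to expect at ωB97M-V/def2-TZVP: it held in eight of ten or more of these steps. This step's own sum, 19.6 kcal/mol, misses its barrier at ωB97M-V/def2-TZVP by 0.2 kcal/mol: within the allowance.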